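Let us begin with what the forecaster could see, and what not. It saw the drawn structures, the list of bonds that change, and the level and medium of the calculation. It saw no number at all. You can look at the same material: the reactant is `C/[C:2]([CH:6]=O)=[C:4](\C)[CH2:5]O`, and the products are `O=[CH:6][CH2:5]O` and `C[C:2]#[C:4]C`. In the reactant C2 and C4 are joined by a double bond. C2 bears the formyl carbon C6 and a methyl group. C4 bears the hydroxymethyl carbon C5 and the other methyl group. What has to change? C5-C6 forms, C5-C4 breaks and C2-C6 breaks. In the product the bond C4-C2 is drawn triple. The four reacting atoms make a ring of four at the transition state.

How did the forecaster argue from that? The forecaster reasoned that two single bonds would be given up for one single bond and one extra pi bond, so the products should lie above the reactant. It reasoned that a four-membered cyclic arrangement with no lone pair to bridge would be thermally disfavoured, so the barrier should exceed the reaction energy by a wide margin. The forecaster thought that the methyl groups, the formyl oxygen and the hydroxyl group would give no real help. The forecaster concluded that a transition state with products so high above the reactant should look like those products. It therefore expected a late saddle point. C2-C6 was expected to be stretched well beyond a normal single bond, and C5-C6 should by then be fairly short.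

Now the calculation, geometry to begin with. The saddle point shows lengths of 1.90 Å for C5-C6 and 2.33 Å for C5-C4 and 1.57 Å for C2-C6 at the transition state. What do the bond orders add? A word on definitions: charges are IAO charges and bond orders are Wiberg bond orders in the IAO basis, at B3LYP-D3(BJ)/def2-SVP on the data set's geometries. On how far each bond has changed: C5-C6 has made 56% of its change in bond order at the transition state, and C5-C4 has made 77% of its change in bond order. For the formyl side, C2-C6 has made 27% of its change in bond order. Setting the two breaking bonds side by side, the bond order of C2-C6 at the transition state, 0.77, is larger than that of C5-C4, 0.24. The calculation also gives C4-C2 with a bond order of 2.01 at the transition state. Over the whole set, on average the three forming and breaking bonds stand at 53% of their change in bond order.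

How high is the saddle point? Here you need the convention: the level is B3LYP-D3/TZVP in the gas phase and the energies are given in electronic energy, unless something else is named; a barrier is counted from the reactant as the data set optimised it on its own. The energies are the RGD1 data set's own, at B3LYP-D3/TZVP; the set assigned the saddle point to this reaction with a trained classifier and reports no path followed from it at a DFT level; bond orders and charges are ours, at B3LYP-D3(BJ)/def2-SVP on the data set's geometries. The calculation gives a barrier of 97.4 kcal/mol in electronic energy at B3LYP-D3/TZVP in the gas phase (above the reactant as the data set optimised it on its own). Between the two sides it gives a reaction energy in electronic energy at B3LYP-D3/TZVP in the gas phase (between the molecules of the two sides, each as the data set optimised it on its own) that comes to 34.8 kcal/mol. For the way back it gives a 62.6 kcal/mol reverse barrier in electronic energy at B3LYP-D3/TZVP in the gas phase (above the separate products, each as the data set optimised it on its own).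

Now the verdicts, item by item. On the barrier: the blind forecast of 82.0 kcal/mol for the barrier in electronic energy at B3LYP-D3/TZVP in the gas phase (above the reactant as the data set optimised it on its own) was 15.4 kcal/mol too low. On the look of the transition state: the blind forecast that the transition state would be late does not hold: the saddle point is central. On the forming bond: the blind forecast of 2.05 Å for C5-C6 at the transition state was 0.15 Å too long, which counts as a hit. On the bond to the formyl carbon: the forecast of 2.15 Å for C2-C6 was 0.58 Å too long.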